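`O=[N+]([O-])/[CH:7]=[CH:9]/[CH:4]=[CH2:8].C=CC(=O)[CH:6]=[CH2:5]`

One spot changes in this series, the group on C7 of the diene: nitro, trifluoromethyl, bromo, chloro, methoxy, fluoro, methylthio and methyl. The partner stays the same throughout, the ketone `C=CC(=O)C=C` with its two vinyl arms.

Take the nitro member as the one to draw out: `O=[N+]([O-])/[CH:7]=[CH:9]/[CH:4]=[CH2:8].C=CC(=O)[CH:6]=[CH2:5]>>C=CC(=O)[C@@H:6]1[CH2:8][CH:4]=[CH:9][C@@H:7]([N+](=O)[O-])[CH2:5]1`. The diene `[CH2:8]=[CH:4]/[CH:9]=[CH:7]/[N+](=O)[O-]` offers its four carbons in the order C8, C4, C9, C7, and one vinyl arm of the ketone offers C6 and C5. The other arm stays as drawn. Two bonds form, C8-C6 and C7-C5, and the reacting atoms make a ring of six atoms at the transition state. C4-C9 rises to a double bond, while C8-C4, C9-C7 and C6-C5 each drop to a single bond.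

The varied group sits directly on C7, one end of the diene and one atom of the new bond C7-C5. C8, the other end, is a plain methylene end in every member. Sorting the members by the atom that ties the group to C7 gives carbon in methyl and trifluoromethyl, nitrogen in nitro, oxygen in methoxy, sulfur in methylthio, and a halogen in fluoro, chloro and bromo.

What does a synthetic chemist want to know here? How high is the climb for each group, and what else changes from one group to the next?

For the energies from here on, the level is ωB97M-V/def2-TZVP//B3LYP-D3(BJ)/def2-SVP in the gas phase and the energies are given in electronic energy, unless something else is named; a barrier is counted from the separated molecules. Each member's transition state is the exo one; the endo paths are not compared here. Begin with two groups side by side: the barrier in electronic energy above the separated molecules at ωB97M-V/def2-TZVP//B3LYP-D3(BJ)/def2-SVP in the gas phase for the nitro member, 15.3 kcal/mol, and that for the trifluoromethyl member, 15.7 kcal/mol, are about the same. The bromo and chloro members make the next pair: the barrier in electronic energy above the separated molecules at ωB97M-V/def2-TZVP//B3LYP-D3(BJ)/def2-SVP in the gas phase for the bromo member, 15.7 kcal/mol, and that for the chloro member, 15.8 kcal/mol, are about the same. Fluoro goes beside methylthio: the barrier in electronic energy above the separated molecules at ωB97M-V/def2-TZVP//B3LYP-D3(BJ)/def2-SVP in the gas phase for the fluoro member, 15.3 kcal/mol, and that for the methylthio member, 15.3 kcal/mol, are about the same. The methyl group on C7 comes with a barrier of 15.7 kcal/mol in electronic energy above the separated molecules at ωB97M-V/def2-TZVP//B3LYP-D3(BJ)/def2-SVP in the gas phase for the methyl member. The methoxy group comes with a barrier of 16.7 kcal/mol in electronic energy above the separated molecules at ωB97M-V/def2-TZVP//B3LYP-D3(BJ)/def2-SVP in the gas phase for the methoxy member. Over the eight groups the calculation finds a range of 1.4 kcal/mol between the lowest and the highest value of the barrier in electronic energy above the separated molecules at ωB97M-V/def2-TZVP//B3LYP-D3(BJ)/def2-SVP in the gas phase in the series.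

Now the new bonds themselves. One word on how they are followed: by bond order is meant the Wiberg bond order in the IAO basis, at B3LYP-D3(BJ)/def2-SVP. How far along the path does the top of the climb come? The transition state is early in all eight members.

Which new bond is the shorter at that point? With carbon on C7, C7-C5 at the transition state of the methyl member, 2.08 Å, is shorter than C8-C6, 2.46 Å, and C8-C6 at the transition state of the trifluoromethyl member, 2.48 Å, is longer than C7-C5, 2.11 Å. With nitrogen on C7, C8-C6 at the transition state of the nitro member, 2.42 Å, is longer than C7-C5, 2.12 Å. With oxygen, C7-C5 at the transition state of the methoxy member, 2.08 Å, is shorter than C8-C6, 2.39 Å, and with sulfur, C8-C6 at the transition state of the methylthio member, 2.39 Å, is longer than C7-C5, 2.08 Å. The halogens come as a set of three: C7-C5 at the transition state of the fluoro member, 2.06 Å, is shorter than C8-C6, 2.50 Å; C7-C5 at the transition state of the chloro member, 2.09 Å, is shorter than C8-C6, 2.45 Å; C8-C6 at the transition state of the bromo member, 2.45 Å, is longer than C7-C5, 2.09 Å.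

How evenly do the two bonds grow? For the nitrogen and carbon groups the calculation has a synchronicity of 0.82 at the transition state of the nitro member, a synchronicity of 0.75 at the transition state of the methyl member and a synchronicity of 0.76 at the transition state of the trifluoromethyl member. The oxygen and sulfur groups come with a synchronicity of 0.80 at the transition state of the methoxy member and a synchronicity of 0.80 at the transition state of the methylthio member. The halogens come with a synchronicity of 0.73 at the transition state of the fluoro member, a synchronicity of 0.77 at the transition state of the chloro member and a synchronicity of 0.77 at the transition state of the bromo member.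

Take a closer look at the fluoro group. At the transition state of the fluoro member, C7-C5 is further along than C8-C6. In numbers, C8-C6 has made 25% of its change in bond order at the transition state of the fluoro member, and C7-C5 has made 43% of its change in bond order.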